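The question is how far the barrier of the step below differs from one level of theory to the next while the geometries stay as they are. Reading `C1CC[S:9]C1.C[C:2](=[O:3])[O:5][OH:4]>>C1CC[S:9](=[O:4])C1.C[C:2]([OH:3])=[O:5]` from the left, S9 sits in a saturated five-membered ring between two methylene carbons and carries nothing else. In the second molecule C2 bears a methyl group, a doubly bonded O3 and a singly bonded O5; O5 is joined to O4, and O4 carries H4. The right side shows what has to change. S9 now carries O4, so S9-O4 forms and O4-O5 breaks. The former H4 sits on O3 on that side, so O4-H4 breaks and H4-O3 forms. C2-O3 drops to a single bond, and O5-C2 rises to a double bond. The five-membered ring is drawn alike on both sides. As drawn, from left to right, this step is an oxidation of a sulfide or thiophene at sulfur by a peracid.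

The saddle point and the minima on both sides were optimised at B3LYP-D3(BJ)/def2-SVP, and each of the remaining levels is a single point on those geometries. Three questions stand open. What does each single point do to the barrier? How high is the barrier at each level? And what reaction energy does each level give?

What follows is electronic energy at B3LYP-D3(BJ)/def2-SVP in the gas phase wherever nothing else is named, with each barrier counted from the separated molecules. Take the single points in turn, beginning with the two that share the basis set of the geometry's own level. Going from B3LYP-D3(BJ)/def2-SVP to B3LYP/def2-SVP//B3LYP-D3(BJ)/def2-SVP, in electronic energy in the gas phase, raises the barrier, counted from the separated molecules, by 4.2 kcal/mol. For the second of these, going from B3LYP-D3(BJ)/def2-SVP to PBE0-D3(BJ)/def2-SVP//B3LYP-D3(BJ)/def2-SVP, in electronic energy in the gas phase, raises the barrier, counted from the separated molecules, by 3.9 kcal/mol. For the third single point, with its own functional and basis set, going from B3LYP-D3(BJ)/def2-SVP to ωB97M-V/def2-TZVP//B3LYP-D3(BJ)/def2-SVP, in electronic energy in the gas phase, raises the barrier, counted from the separated molecules, by 11.6 kcal/mol.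

Now the barriers themselves, in the same order of levels, led by the geometry's own. The step has a 2.8 kcal/mol barrier in electronic energy above the separated molecules at B3LYP-D3(BJ)/def2-SVP in the gas phase. The first single point gives it a 7.0 kcal/mol barrier in electronic energy above the separated molecules at B3LYP/def2-SVP//B3LYP-D3(BJ)/def2-SVP in the gas phase. From the second comes a 6.7 kcal/mol barrier in electronic energy above the separated molecules at PBE0-D3(BJ)/def2-SVP//B3LYP-D3(BJ)/def2-SVP in the gas phase. The third single point assigns the step a 14.4 kcal/mol barrier in electronic energy above the separated molecules at ωB97M-V/def2-TZVP//B3LYP-D3(BJ)/def2-SVP in the gas phase.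

That leaves the two sides of the step, each taken as relaxed molecules apart from one another. The calculation finds a reaction energy of -30.3 kcal/mol in electronic energy between the separate, relaxed molecules of the two sides at B3LYP-D3(BJ)/def2-SVP in the gas phase. The first single point comes to a reaction energy of -29.2 kcal/mol in electronic energy between the separate, relaxed molecules of the two sides at B3LYP/def2-SVP//B3LYP-D3(BJ)/def2-SVP in the gas phase. The second stands at a reaction energy of -30.9 kcal/mol in electronic energy between the separate, relaxed molecules of the two sides at PBE0-D3(BJ)/def2-SVP//B3LYP-D3(BJ)/def2-SVP in the gas phase. For the third, the step has a reaction energy of -43.5 kcal/mol in electronic energy between the separate, relaxed molecules of the two sides at ωB97M-V/def2-TZVP//B3LYP-D3(BJ)/def2-SVP in the gas phase.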